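Start at the isobutyl end of the drawing: `CC(C)C[NH:7][c:5]1c2nccnc2n[c:6]([F:4])[c:9]1-[c:10]1[c:3]([F:2])ccc(F)[cH:8]1`. Walk from its methylene to N7, which sits on C5 of the fused core, a pyridine ring sharing an edge with a pyrazine ring. Next door to C5 lies C9, and C9-C10 ties that core to a fluorinated benzene ring. That bond is what moves. No bond forms or breaks: this is the passage of two linked aromatic rings through a common plane. Next to the axis, C3 bears a fluorine, C8 bears a hydrogen, C5 bears a nitrogen substituent and C6 bears a fluorine. In the flat form C5 lines up with C8, and C6 with C3.

The forecaster began from the crowding around C9-C10, where the core was electron-poor and only H8 offered a small neighbour. The amine hydrogen was taken to lean toward the neighbouring ring nitrogen of the pyrazine part, which pushed the isobutyl methylene toward the aryl ring and made the group on C5 act as a fairly bulky one, held near the core plane by conjugation. Conjugation across C9-C10 looked too weak to flatten the start, which the forecaster pictured as well twisted, with a weak contact between the amine hydrogen and F2 perhaps tuning the angle. In the flat form a pair of clashes was seen to arrive together, F4 pressed against F2 and the amine group pressed against H8, neither severe alone. Together they were thought to force bending of the exocyclic bonds and widening of the angles at C9 and C10, while the amine could twist partly for relief and regained conjugation paid back a little. The forecaster settled on a moderate barrier and pictured quick rotation.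

Now the run. OrbMol v2 (a neural network potential) supplied both geometries and energies. At the transition state the twist of one ring against the other comes to 4°; it is about 65° at the start and about 65° at the end. The guess for the twist at the start, 61°, lay about 4° too narrow. The potential was trained to match ωB97M-V in def2-TZVPD. Where C5 passes C8, the nearest approach is N7···H8 at 2.13 Å. Where C6 passes C3, F4···F2 closes to 2.34 Å in the transition structure. C9-C10 comes to 1.50 Å in the transition structure, against 1.48 Å at the start and 1.48 Å at the end. The angle C5-C9-C10 is 124° at the start, 124° at the saddle point and 125° at the end. At the saddle point the dihedral angle C5-C9-C10-C3 comes to 175°. The measure is gas-phase electronic energy, from the starting form. The path over the top crosses a saddle point 18.8 kcal/mol above the start. A single initial conformer stands behind the barrier. The guess of 13.0 kcal/mol for the barrier proved 5.8 kcal/mol too low. End minus start is 0.4 kcal/mol, too little to call one the lower. Only this passage was computed, not the one that brings C5 past C3.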